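The forecaster could see the structures, the bonds that change, the level, the medium and what was asked; it could see no number of the calculation. The reaction as drawn is `Nc1ncnc2c1c(-c1ccc(Oc3ccccc3)nc1)nn2[C@@H]1CCCN(C(=O)[CH2:7][Cl:8])C1.COC(=O)C[S-:5]>>COC(=O)C[S:5][CH2:7]C(=O)N1CCC[C@@H](n2nc(-c3ccc(Oc4ccccc4)nc3)c3c(N)ncnc32)C1.[Cl-:8]`

C7 is a methylene carbon between the amide carbonyl and Cl8, and S5 is the anionic sulfur of the thioglycolate thiolate. C7-S5 forms and C7-Cl8 breaks. As drawn, from left to right, this step is a displacement of chloride from a chloroacetamide by a thiolate.

What barrier would somebody estimate from these structures alone? The forecaster reasoned that the amide carbonyl beside C7 should stabilise the transition state. It reasoned that the acceptor orbital of the carbonyl should mix with the breaking carbon-chlorine bond and should help spread the negative charge. The forecaster judged the amide a weaker acceptor than a ketone. The forecaster thought the thiolate only a moderately strong nucleophile, and it reasoned that polarizability and the pull of the ester group would stabilise it. The forecaster reasoned that a barrier should remain, and it guessed one figure for it.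

What lengths would the two changing bonds have at the transition state? The forecaster expected a step that releases energy, since a carbon-sulfur bond forms and chloride is a stable anion. It reasoned that C7-Cl8 should stretch at the transition state. The forecaster expected C7-S5 to stay well above its final length there, and it reasoned that the size of sulfur and the looseness of the substitution would explain this.

How high is the step in the calculation? Unless something else is named, barriers are counted from the complex of the two partners and given in electronic energy, in the gas phase, from OrbMol v2. The level is a learned one: OrbMol v2, a neural network potential that copies ωB97M-V/def2-TZVPD; only one starting conformer was followed. For this displacement the calculation finds a 10.4 kcal/mol barrier. The blind forecast of 10.0 kcal/mol for the barrier proved 0.4 kcal/mol too low, which counts as a hit.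

Where does the charge stand at the saddle point? Bond orders are Wiberg bond orders from GFN2-xTB and charges are GFN2-xTB charges, on the potential's geometries. Between the two partners, the thioglycolate thiolate has given up charge at the transition state, and the substrate has taken up charge at the transition state.

What has become of the bond to chlorine? The computed structure has C7-Cl8 with a bond order of 0.49 at the transition state. For the distance, the calculation places C7-Cl8 at 1.80 Å at the reactant end of the path, and the saddle point shows C7-Cl8 at 2.21 Å at the transition state. The forecast of 2.25 Å for C7-Cl8 proved 0.04 Å too long, which counts as a hit.

And the bond to sulfur? The same saddle point carries C7-S5 with a bond order of 0.38. For the distance, the calculation has C7-S5 at 1.82 Å at the product end of the path, and the optimised saddle point has C7-S5 at 2.46 Å at the transition state. The forecast of 2.50 Å for C7-S5 proved 0.04 Å too long, which counts as a hit.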